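`C[Si](C)(C)[N:6]=[N+:8]=[N-:9].C[C:4](C=O)=[CH2:2]`

A trimethylsilyl group sits on N6, the nitrogen at one end of the three-nitrogen chain of trimethylsilyl azide, `C[Si](C)(C)[N:6]=[N+:8]=[N-:9]`. N6 is bonded to the silicon of this group and to N8, the central nitrogen of the chain. N8 carries a formal positive charge, and N9, at the other end of the chain, carries a formal negative charge and bears no substituent. The partner is methacrolein, `C[C:4](C=O)=[CH2:2]`. Its C4 bears a methyl group and a formyl group, and the carbon of the formyl group is attached directly to C4. C2 is a methylene end, doubly bonded to C4 and carrying two hydrogens. The silyl-bearing nitrogen thus faces a choice of two carbons as drawn, and the reaction pairs it with the methylene end. The new bond N6-C2 forms, and in the same step the new bond N9-C4 forms. N6-N8 drops to a single bond, and C2-C4 drops to a single bond. N8-N9 is drawn as a double bond in the azide and in the product. The product is the triazoline `C[Si](C)(C)[N:6]1[N:8]=[N:9][C@:4](C)(C=O)[CH2:2]1`. Its ring has five atoms, which run N6, N8, N9, C4, C2 and back to N6. The trimethylsilyl group stays on N6, which is now a ring nitrogen with single bonds to silicon, N8 and C2. C2 is a ring methylene between N6 and C4. C4 is a ring carbon with four substituents: N9, C2, the methyl group and the formyl group. The formyl group stands outside the ring, attached to C4 and drawn with its carbon-oxygen double bond intact. The product is drawn with one configuration at C4, and its structure carries zero formal charges.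
This reaction's class has a card, which rests on 46 reactions of our own computing; each is, as drawn, a 1,3-dipolar cycloaddition of an azide to an alkene, and has a path that joins its two ends; all of them are computed here along the path that bonds the substituted carbon of the alkene to the terminal nitrogen of the azide, and pair an azide with a 1,1-disubstituted alkene. At ωB97M-V/def2-TZVP//B3LYP-D3(BJ)/def2-SVP in the gas phase, all energies are electronic; a barrier counts from the separated molecules. Eight of ten barriers of the card lie between 15.7 kcal/mol and 22.0 kcal/mol; the median is 19.2 kcal/mol. The card's test on itself: each member is left out in turn and given the median of the others; the mean absolute error is 2.5 kcal/mol, and 33% of the estimates lie within two kcal/mol. Made without this reaction, the estimate is 19.2 kcal/mol. The calculation gives a barrier of 20.8 kcal/mol. Against the card's middle eight tenths this barrier lies inside the span. At 1.6 kcal/mol too low, the estimate's miss is smaller than the card's mean error of 2.5 kcal/mol. At the saddle point, N6-C2: between 2.02 Å and 2.18 Å in eight of ten of the card's reactions, 2.14 Å by the card's estimate, 1.97 Å in the calculation; N9-C4: between 2.14 Å and 2.28 Å in eight of ten of the card's reactions, 2.18 Å by the card's estimate, 2.26 Å in the calculation. As judged by how far its bonds have changed, the saddle point is early.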